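A: The forecaster saw the two drawn structures, the list of bonds that change, the level and the medium, and no number from the calculation. The reactant is `[CH3:5]O[C@@]1(C)[CH-:2][N@@H+:4]1C`, the product `CNC1(C)CCO1`.

B: Read me the reactant as drawn.

A: A three-membered ring holds C2, N4 and a carbon that bears a methyl group and a methoxy group. C2 carries the formal negative charge, N4 the formal positive one. C5 is the methoxy carbon and H5 is one of its hydrogens.

B: And the product?

A: A four-membered ring with one oxygen, and a neutral methylamino group outside it. C2-N4 breaks and C5-H5 breaks. C5-C2 forms and C2-H5 forms.

B: How did the forecaster get to a barrier?

A: The forecaster pictured C2 pulling H5 off C5 with its lone pair while it bonded to C5. It reasoned that the hydrogen would have to cross a ring that is only just closing. The forecaster judged that a hydrogen shift from a plain methoxy carbon, tied to carbon-carbon bond formation in a tight cyclic arrangement, should be costly. It expected some relief from the charged and, as it mistakenly thought, opened-up nature of the starting material (whose ring is in fact still closed), yet a barrier that should still count as hard to cross.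

B: And the geometry?

A: The forecaster expected C5-C2 to be only partly made at the saddle point, somewhat stretched even for a forming bond. It expected C5-H5 to be lengthened already, with the hydrogen on its way. The forecaster thought that breaking and making would be in balance, and that the new ring would temper the driving force. Its guess for the position of the transition state was therefore central.

B: Then the geometry of the calculation. Where does C5-C2 stand?

A: The optimised saddle point has C5-C2 at 2.33 Å at the transition state, against C5-C2 at 1.54 Å at the product end of the path. On that distance, the blind forecast of 2.20 Å for C5-C2 at the transition state is 0.13 Å shorter than the calculated value and counts as a hit.

B: What about the hydrogen's old bond?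

A: It starts with C5-H5 at 1.10 Å at the reactant end of the path, and the saddle point shows C5-H5 at 1.19 Å at the transition state. The forecast of 1.35 Å for C5-H5 is 0.16 Å longer than the calculated value.

B: The ring bond to nitrogen was not part of the forecast's lengths. What does it do?

A: The reactant end has C2-N4 at 1.56 Å at the reactant end of the path; at the top one finds C2-N4 at 2.26 Å at the transition state.

B: Lengths of different bonds are awkward to set side by side. Is there a common scale?

A: Yes, with one convention: by bond order is meant the Wiberg bond order in the IAO basis, by charge the IAO charge, at B3LYP-D3(BJ)/def2-SVP. On that scale C2-N4 has made 80% of its change in bond order at the transition state, while C5-C2 has made 24% of its change in bond order.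

B: And the two bonds to H5?

A: C5-H5 has made 28% of its change in bond order, and C2-H5 has made 27% of its change in bond order. As for the sequence, along the path C2-N4 changes before C5-C2, and the path runs in one stage.

B: What is the overall position?

A: The four forming and breaking bonds have made 40% of their change in bond order on average at the transition state. Concerning the place of the saddle point, the blind forecast that the transition state would be central does not hold: the saddle point is early.

B: Do the charges move with the opening ring?

A: For the nitrogen the calculation has -0.13 e on N4 at the reactant end of the path and -0.33 e on N4 at the transition state. The carbanion carbon goes from -0.49 e on C2 at the reactant end of the path to -0.32 e on C2 at the transition state.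

B: Now the energies. Under which convention?

A: Throughout, the level is ωB97M-V/def2-TZVP//B3LYP-D3(BJ)/def2-SVP in the gas phase and the energies are given in electronic energy, unless something else is named; a barrier is counted from the minimum at the reactant end of the path. Between the two ends there is a reaction energy in electronic energy between the minima at the two ends of the path at ωB97M-V/def2-TZVP//B3LYP-D3(BJ)/def2-SVP in the gas phase that comes to -62.3 kcal/mol.

B: How high is the climb, and does it depend on the functional?

A: Two other functionals can be asked on the same geometries. One yields a barrier in electronic energy above the minimum at the reactant end of the path at B3LYP-D3(BJ)/def2-SVP in the gas phase that comes to 28.0 kcal/mol. Another yields a barrier in electronic energy above the minimum at the reactant end of the path at M06-2X/def2-TZVP//B3LYP-D3(BJ)/def2-SVP in the gas phase that comes to 32.9 kcal/mol. The reference treatment has a barrier in electronic energy above the minimum at the reactant end of the path at ωB97M-V/def2-TZVP//B3LYP-D3(BJ)/def2-SVP in the gas phase that comes to 29.3 kcal/mol.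

B: And the verdict?

A: The blind forecast of 42.0 kcal/mol for the barrier in electronic energy above the minimum at the reactant end of the path at ωB97M-V/def2-TZVP//B3LYP-D3(BJ)/def2-SVP in the gas phase lies 12.7 kcal/mol over the calculated value.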